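`COC(=O)[C:3](C#N)=[N+:8]=[N-:1].CC[CH:2]=[S:6]`

Let us look at the left-hand side of the board. C3 carries an ester group and a cyano group, and a chain of two nitrogens, N8 and then N1, stands on it. In the partner, C2 carries an ethyl group and one hydrogen and is double-bonded to S6. Here is the step as drawn: `COC(=O)[C:3](C#N)=[N+:8]=[N-:1].CC[CH:2]=[S:6]>>CC[C@@H:2]1[N:1]=[N:8][C@@:3](C#N)(C(=O)OC)[S:6]1`.

The step drawn here, read from left to right, is a 1,3-dipolar cycloaddition of a diazo compound to a thiocarbonyl group.

Two bonds form, C3-S6 and N1-C2. C3-N8 drops to a single bond, and S6-C2 drops to a single bond. The product holds a five-membered ring of C2, N1, N8, C3 and S6. At the saddle point the reacting atoms form a ring of five atoms, and the carbonyl group on C3 is s-cis.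

We optimise the saddle point and the minima on both sides at B3LYP-D3(BJ)/def2-SVP in gas phase. Every other level on our board is a single point on those structures. What does each of these levels do to the barrier? And how high is the barrier at each one?

For everything we write up here, energies are given in electronic energy at B3LYP-D3(BJ)/def2-SVP in the gas phase and a barrier is counted from the separated molecules, unless something else is named.

We take the shifts one level at a time. Going from B3LYP-D3(BJ)/def2-SVP to B3LYP/def2-SVP//B3LYP-D3(BJ)/def2-SVP, in electronic energy in the gas phase, raises the barrier, counted from the separated molecules, by 8.6 kcal/mol. Next on the board, going from B3LYP-D3(BJ)/def2-SVP to M06-2X/6-311+G(d,p)//B3LYP-D3(BJ)/def2-SVP, in electronic energy in the gas phase, raises the barrier, counted from the separated molecules, by 4.0 kcal/mol. The third entry completes the column: going from B3LYP-D3(BJ)/def2-SVP to PBE0-D3(BJ)/def2-TZVP//B3LYP-D3(BJ)/def2-SVP, in electronic energy in the gas phase, raises the barrier, counted from the separated molecules, by 2.0 kcal/mol.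

Now we write down the barriers themselves, starting from the level of the optimisation. There the calculation has a 7.2 kcal/mol barrier at B3LYP-D3(BJ)/def2-SVP in the gas phase, in electronic energy, above the separated molecules. The next line of the board carries a 15.8 kcal/mol barrier at B3LYP/def2-SVP//B3LYP-D3(BJ)/def2-SVP in the gas phase, in electronic energy, above the separated molecules. Beneath it we note an 11.2 kcal/mol barrier at M06-2X/6-311+G(d,p)//B3LYP-D3(BJ)/def2-SVP in the gas phase, in electronic energy, above the separated molecules. The bottom line carries a 9.2 kcal/mol barrier at PBE0-D3(BJ)/def2-TZVP//B3LYP-D3(BJ)/def2-SVP in the gas phase, in electronic energy, above the separated molecules.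

Now the step as a whole, from the two molecules on the left to the ring on the right. Our starting entry is a reaction energy of -19.5 kcal/mol at B3LYP-D3(BJ)/def2-SVP in the gas phase, in electronic energy, between the separate, relaxed molecules of the two sides. Then we add a reaction energy of -11.1 kcal/mol at B3LYP/def2-SVP//B3LYP-D3(BJ)/def2-SVP in the gas phase, in electronic energy, between the separate, relaxed molecules of the two sides. The third line has a reaction energy of -23.4 kcal/mol at M06-2X/6-311+G(d,p)//B3LYP-D3(BJ)/def2-SVP in the gas phase, in electronic energy, between the separate, relaxed molecules of the two sides. The column closes with a reaction energy of -24.3 kcal/mol at PBE0-D3(BJ)/def2-TZVP//B3LYP-D3(BJ)/def2-SVP in the gas phase, in electronic energy, between the separate, relaxed molecules of the two sides.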